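Which bonds have to be made and which broken in `Fc1c(F)c(F)c([CH:4]=[CH2:8])c(F)c1F.C[C:1](=[O:9])[O:2][OH:3]>>Fc1c(F)c(F)c([C@H:4]2[CH2:8][O:3]2)c(F)c1F.C[C:1]([OH:9])=[O:2]`? O3 has to end up bonded to C4 and to C8, so C8-O3 and C4-O3 are new bonds. O3 also has to part from its old neighbours: O3-O2 breaks and O3-H3 breaks. H3 has to find a new partner, and H3-O9 forms. Three bonds change without appearing or vanishing: C8-C4 drops to a single bond, and on the acid side C1-O9 drops to a single bond while O2-C1 rises to a double bond. The drawn product carries a three-membered ring.

The step drawn here, read from left to right, is an epoxidation of an alkene by a peracid (the Prilezhaev reaction).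

A drawing carries no energy, so what has to be known next? The saddle point and the minima on both sides were optimised at B3LYP-D3(BJ)/def2-SVP, and every other level here is a single point on those geometries. How high is the barrier at that level? How far does the number differ from one level to another? And what separates the two sides in energy? The setting, unless another is named: electronic energy, B3LYP-D3(BJ)/def2-SVP, the gas phase, with a barrier measured from the separated molecules.

A careful reader wants the size of each change of level ahead of any barrier, one single point at a time. Begin with the level that differs in both name and basis set: in electronic energy in the gas phase, the change from B3LYP-D3(BJ)/def2-SVP to PBE0-D3(BJ)/def2-TZVP//B3LYP-D3(BJ)/def2-SVP raises the barrier, counted from the separated molecules, by 5.1 kcal/mol. Three single points remain, and they share one name and differ in basis set. With the basis set of the geometry's own level, in electronic energy in the gas phase, the change from B3LYP-D3(BJ)/def2-SVP to ωB97X-D/def2-SVP//B3LYP-D3(BJ)/def2-SVP raises the barrier, counted from the separated molecules, by 11.0 kcal/mol. With the basis set of the opening single point, in electronic energy in the gas phase, the change from B3LYP-D3(BJ)/def2-SVP to ωB97X-D/def2-TZVP//B3LYP-D3(BJ)/def2-SVP raises the barrier, counted from the separated molecules, by 12.3 kcal/mol. And for the last of the three, in electronic energy in the gas phase, the change from B3LYP-D3(BJ)/def2-SVP to ωB97X-D/6-311+G(d,p)//B3LYP-D3(BJ)/def2-SVP raises the barrier, counted from the separated molecules, by 9.9 kcal/mol.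

What, then, are the barriers themselves, taken in the same order? In the calculation, the starting number is a barrier that comes to 13.2 kcal/mol above the separated molecules, in electronic energy at B3LYP-D3(BJ)/def2-SVP in the gas phase. The next single point brings a barrier that comes to 18.3 kcal/mol above the separated molecules, in electronic energy at PBE0-D3(BJ)/def2-TZVP//B3LYP-D3(BJ)/def2-SVP in the gas phase. Of the three that share a name, one shows a barrier that comes to 24.2 kcal/mol above the separated molecules, in electronic energy at ωB97X-D/def2-SVP//B3LYP-D3(BJ)/def2-SVP in the gas phase. The next has a barrier that comes to 25.5 kcal/mol above the separated molecules, in electronic energy at ωB97X-D/def2-TZVP//B3LYP-D3(BJ)/def2-SVP in the gas phase. The last has a barrier that comes to 23.1 kcal/mol above the separated molecules, in electronic energy at ωB97X-D/6-311+G(d,p)//B3LYP-D3(BJ)/def2-SVP in the gas phase.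

That leaves the two ends of the step, in the same order again. The optimised minima start with a -43.3 kcal/mol reaction energy between the separate, relaxed molecules of the two sides, in electronic energy at B3LYP-D3(BJ)/def2-SVP in the gas phase. The next single point returns a -46.4 kcal/mol reaction energy between the separate, relaxed molecules of the two sides, in electronic energy at PBE0-D3(BJ)/def2-TZVP//B3LYP-D3(BJ)/def2-SVP in the gas phase. The three that share a name return, in turn, a -49.7 kcal/mol reaction energy between the separate, relaxed molecules of the two sides, in electronic energy at ωB97X-D/def2-SVP//B3LYP-D3(BJ)/def2-SVP in the gas phase and a -47.1 kcal/mol reaction energy between the separate, relaxed molecules of the two sides, in electronic energy at ωB97X-D/def2-TZVP//B3LYP-D3(BJ)/def2-SVP in the gas phase. The last of them stands at a -48.4 kcal/mol reaction energy between the separate, relaxed molecules of the two sides, in electronic energy at ωB97X-D/6-311+G(d,p)//B3LYP-D3(BJ)/def2-SVP in the gas phase.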